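What sits at the reacting atoms as drawn? Look at the step: `Clc1ccc([C:8]2=[CH:9][CH:5]=[CH:6][CH2:3][S:2]2)cc1>>Clc1ccc([C:8](/[CH:9]=[CH:5]\[CH:6]=[CH2:3])=[S:2])cc1`. On C8 you find a para-chlorophenyl group, and on C3 two hydrogens, with the sulfur S2 standing between these two carbons in the ring. The step drawn here, read from left to right, is a six-electron ring opening of a 2H-thiopyran, in which the bond from sulfur to the saturated ring carbon breaks, to an open-chain thiocarbonyl compound with a cis middle double bond.

What is the molecule on the left? It is a ring of six atoms, one sulfur and five carbons, with two carbon-carbon double bonds joined by one single bond. Where are they? The double bonds are C9-C8 and C6-C5, and the single bond between them is C5-C9. And the molecule on the right? It is an open chain of five carbons, with C8 at one end, doubly bonded to S2, and C3 at the other end as a methylene end. Which bond is gone? S2-C3 breaks. Which bonds are new? Count the connections and you find no new pair of atoms joined; what you find are changed bond orders. S2-C8 rises to a double bond. C5-C9 rises to a double bond. C3-C6 rises to a double bond. C9-C8 drops to a single bond, and C6-C5 drops to a single bond. Which bond is the cis one on the right? It is C5-C9, in the middle of the chain, with C8 at one of its sides and C6 at the other.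

For both reaction energies the reactant side's energy is taken off the product side's: a difference between the reactant and the product, each at its lowest located minimum; geometries, harmonic frequencies and energies are all computed at B3LYP-D3(BJ)/def2-SVP in the gas phase; the class is one in which one molecule becomes another; each species counts as an ideal gas at 1 atm, 298.15 K. The correction of this step is -2.5 kcal/mol: its reaction energy is 15.5 kcal/mol in electronic energy and 13.0 kcal/mol in free energy. Of this correction -0.4 kcal/mol is zero-point energy and thermal enthalpy and -2.1 kcal/mol the entropy term. Over all 14,077 computed steps in which one molecule becomes another, whatever their class, none larger than 26 non-hydrogen atoms, the middle one of the corrections is 0.0 kcal/mol; four in five stay between -1.7 kcal/mol and +2.8 kcal/mol; where no class is known, nothing is added to the electronic reaction energy; keep a margin of 2.8 kcal/mol. In this class by itself 290 steps are counted: a median correction of -2.8 kcal/mol, with four in five from -3.5 kcal/mol to -2.0 kcal/mol; this step lies inside that range. With the class known, take 2.8 kcal/mol off a further step's electronic reaction energy to get the one in free energy, with a margin of 0.8 kcal/mol, as far as that range reaches from the median; a margin here is on the correction alone, not on the reaction energy's own accuracy. Here the rule by the count of molecules leaves 15.5 kcal/mol as it stands, and the calculation gives 13.0 kcal/mol: a gap of 2.5 kcal/mol, inside that rule's margin of 2.8 kcal/mol. The class's rule, worked likewise: 15.5 kcal/mol less 2.8 kcal/mol gives 12.7 kcal/mol, 0.3 kcal/mol from the computed 13.0 kcal/mol, inside the class's margin of 0.8 kcal/mol; on this step the class's rule is the closer of the two.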